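Stand with me at the reactant end of this path, and let's begin with the two molecules in front of you. The reaction as drawn is `c1n[cH:1][n:5][n:6][cH:8]1.CS[C:9]#[CH:2]>>CS[c:9]1[cH:1]nc[cH:8][cH:2]1.[N:6]#[N:5]`.

On the left you have a six-membered ring, `c1[cH:8][n:6][n:5][cH:1]n1`, with three nitrogens and three carbons in it. N5 and N6 are neighbours; C1 is bonded to N5, and C8 is bonded to N6. Count around the ring and you'll see that C1 and C8 are separated by two atoms in either direction. Each of them carries a hydrogen. Its partner is `[CH:2]#[C:9]SC`, with a triple bond between C9 and C2. C9 carries the methylthio group, and C2 carries a hydrogen.

What must change? Read it off the labels. Two bonds form, C8-C2 and C1-C9, so the two alkyne carbons bridge the ring. Two bonds break, C8-N6 and N5-C1, so N5 and N6 leave as dinitrogen. What stays behind is a new six-membered ring with one nitrogen, and the methylthio group sits on C9.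

As drawn, from left to right, this step is a Diels-Alder reaction of a triazine or pyridazine with an alkyne in which dinitrogen leaves in the same kinetic step. From the saddle point the path followed at this level leads down to the aromatic ring and dinitrogen and passes the bicyclic adduct's geometry without stopping at a minimum.

You need two conventions now. The bond orders are of Wiberg's kind, in the IAO basis. The level is B3LYP-D3(BJ)/def2-SVP in the gas phase, the energies are given in electronic energy and a barrier is counted from the complex of the two partners, unless something else is named.

Keep your eye on the pairs C8 and C2, C1 and C9, and on the ring bonds C8-N6 and N5-C1. The point at 1% of the stretch of the path in which the bonds change has an electronic energy at B3LYP-D3(BJ)/def2-SVP in the gas phase of 15.8 kcal/mol above the complex of the two partners, with 2.48 Å for C8-C2 (bond order 0.09), 2.56 Å for C1-C9 (0.08), 1.34 Å for C8-N6 (1.43), 1.35 Å for N5-C1 (1.40).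

Where does the transition state lie? 16% of the stretch of the path in which the bonds change lies before the transition state. The climb to that saddle point comes out as a barrier of 23.9 kcal/mol at B3LYP-D3(BJ)/def2-SVP in the gas phase, in electronic energy, above the complex of the two partners. Beside it stands a barrier of 26.1 kcal/mol at ωB97M-V/def2-TZVP//B3LYP-D3(BJ)/def2-SVP in the gas phase, in electronic energy, above the complex of the two partners.

How far have the four bonds come at that saddle point? Early or late is judged here by the bond orders: on average the four forming and breaking bonds have come 20% of their way at the transition state (early under 40%, late over 60%), which makes it early; the place on the way, in per cent of the stretch, is a second measure.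

Do the four bonds change together or one after the other? Along the path C8-C2 and C1-C9 change together, and along the path C8-N6 and N5-C1 change together. Between the two pairs, along the path C8-N6 lags behind C8-C2. Now place each bond on the path. C8-C2 is half changed at 28% of the stretch of the path in which the bonds change, and C1-C9 is half changed at 29% of that stretch. C8-N6 is half changed at 68% of that stretch, and N5-C1 is half changed at 70% of that stretch. The path runs in two stages through a single transition state, with no minimum between them.

Now look again at C8-N6 and N5-C1, and at the new bonds C8-C2 and C1-C9. The point at 99% of the stretch of the path in which the bonds change has an electronic energy at B3LYP-D3(BJ)/def2-SVP in the gas phase of 67.5 kcal/mol below the complex of the two partners, with 1.41 Å for C8-C2 (bond order 1.37), 1.42 Å for C1-C9 (1.28), 2.31 Å for C8-N6 (0.09), 2.26 Å for N5-C1 (0.11). The point at 99% of that stretch is not the path's end: its energy stands 29.8 kcal/mol above the minimum at the product end of the path. The step as a whole has a reaction energy of -97.3 kcal/mol at B3LYP-D3(BJ)/def2-SVP in the gas phase, in electronic energy, between the minima at the two ends of the path.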